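Let us look at what sits on the reacting atoms in `C/[CH:6]=[CH:7]/[CH:2]=[CH:9]/c1ccccc1.FC(F)[CH:4]=[O:3]>>C[C@H:6]1[CH:7]=[CH:2][C@@H:9](c2ccccc2)[O:3][C@@H:4]1C(F)F`: a methyl group on C6, a phenyl ring on C9, and a difluoromethyl group on the carbonyl carbon C4, whose oxygen is O3. Reading across the arrow, we see C6-C4 and C9-O3 form, and a ring of six atoms closes. C6-C7 drops to a single bond, C2-C9 drops to a single bond, C4-O3 drops to a single bond, and C7-C2 rises to a double bond.

The step drawn here, read from left to right, is a hetero-Diels-Alder reaction of a diene with a heterodienophile.

From the structures one would expect the difluoromethyl group to pull electron density from the carbonyl and lower its empty orbital. The forecaster reasoned that the methyl and phenyl groups should push density into the diene and raise its filled orbital. The forecaster judged the two partners well matched. The forecaster expected the diene to pay for bending and expected the phenyl group to lose conjugation at C9, which should raise the barrier and trim the energy released. The forecaster reasoned that trading two pi bonds for two new single bonds should release energy; it thought the release would be smaller than with an all-carbon partner because the carbonyl pi bond is strong.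

So how high is the climb? To keep our count straight, unless something else is named, barriers are counted from the separated molecules and given in electronic energy, in the gas phase, at ωB97M-V/def2-TZVP//B3LYP-D3(BJ)/def2-SVP. The transition state computed for this step is the exo one; the endo one lies lower in energy. The calculation arrives at a 19.6 kcal/mol barrier at ωB97M-V/def2-TZVP//B3LYP-D3(BJ)/def2-SVP in the gas phase, in electronic energy, above the separated molecules. The blind forecast of 21.0 kcal/mol for the barrier in electronic energy above the separated molecules at ωB97M-V/def2-TZVP//B3LYP-D3(BJ)/def2-SVP in the gas phase was 1.4 kcal/mol too high, which counts as a hit.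

Now we move the zero. The two partners can sit together as a complex, and from there we have a 19.7 kcal/mol barrier at ωB97M-V/def2-TZVP//B3LYP-D3(BJ)/def2-SVP in the gas phase, in electronic energy, above the complex of the two partners. Counted from the complex of the two partners the barrier in electronic energy at B3LYP-D3(BJ)/def2-SVP in the gas phase is 3.8 kcal/mol higher than counted from the separated molecules. One caution: in a basis of this size each partner borrows the other's basis functions once the two are close, which lowers the complex and the transition state by a few kcal/mol against the separated molecules (basis-set superposition).

Next we keep the structures and change the method. With the saddle point and the minima on both sides kept as optimised at B3LYP-D3(BJ)/def2-SVP, the barrier in electronic energy above the separated molecules in the gas phase comes to 12.7 kcal/mol at B3LYP-D3(BJ)/def2-SVP, 15.3 kcal/mol at M06-2X/6-31G(d), 11.3 kcal/mol at PBE0-D3(BJ)/def2-SVP and 19.6 kcal/mol at ωB97M-V/def2-TZVP. We can write each change as a shift from the method of the geometries. Going from B3LYP-D3(BJ)/def2-SVP to M06-2X/6-31G(d)//B3LYP-D3(BJ)/def2-SVP, in electronic energy in the gas phase, raises the barrier, counted from the separated molecules, by 2.6 kcal/mol. Going from B3LYP-D3(BJ)/def2-SVP to PBE0-D3(BJ)/def2-SVP//B3LYP-D3(BJ)/def2-SVP, in electronic energy in the gas phase, lowers the barrier, counted from the separated molecules, by 1.4 kcal/mol.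

Where does the step lead? The path has a reaction energy of -28.4 kcal/mol at ωB97M-V/def2-TZVP//B3LYP-D3(BJ)/def2-SVP in the gas phase, in electronic energy, between the minima at the two ends of the path. The geometry's own method has a reaction energy of -22.7 kcal/mol at B3LYP-D3(BJ)/def2-SVP in the gas phase, in electronic energy, between the minima at the two ends of the path. The two sides, taken apart, have a reaction energy of -30.2 kcal/mol at ωB97M-V/def2-TZVP//B3LYP-D3(BJ)/def2-SVP in the gas phase, in electronic energy, between the separate, relaxed molecules of the two sides. The blind forecast of -22.0 kcal/mol for the reaction energy in electronic energy between the separate, relaxed molecules of the two sides at ωB97M-V/def2-TZVP//B3LYP-D3(BJ)/def2-SVP in the gas phase was 8.2 kcal/mol too high.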